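In `O=[C:2]=[C:9](Cl)Cl.CC[C:3]#[C:6]c1ccco1>>CC[C:3]1=[C:6](c2ccco2)[C:2](=O)[C:9]1(Cl)Cl`, two bonds have to be made, C9-C3 and C2-C6, and none is drawn as breaking outright. C9 carries the two chlorines and C2 the oxygen; C3 carries the ethyl group and C6 the furan ring. Two drawn multiple bonds have to give way as well: C9-C2 drops to a single bond, while C6-C3, drawn triple on the left, is drawn double on the right. C9-C3 and C2-C6 close a ring of four carbons, with C2 as its carbonyl carbon.

The step drawn here, read from left to right, is a [2+2] cycloaddition of a ketene with an alkyne to a cyclobutenone.

The saddle point and the minima on both sides were optimised at B3LYP-D3(BJ)/def2-SVP. The energies at M06-2X/6-31G(d) and at ωB97X-D/def2-SVP are single points on those structures. Two questions are open. How high is the barrier at the level of the optimisation, and how far does the number differ at each of the other two? These single points concern this one saddle point, and they pass no judgement between the levels.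

For what comes next, unless something else is named, an energy here is an electronic energy at B3LYP-D3(BJ)/def2-SVP in the gas phase and a barrier is counted from the separated molecules.

The shifts come ahead of the barriers themselves. The calculation begins with this one: from B3LYP-D3(BJ)/def2-SVP to M06-2X/6-31G(d)//B3LYP-D3(BJ)/def2-SVP the barrier, counted from the separated molecules, rises by 3.1 kcal/mol; both barriers are in electronic energy in the gas phase. The remaining level carries a shift of its own: from B3LYP-D3(BJ)/def2-SVP to ωB97X-D/def2-SVP//B3LYP-D3(BJ)/def2-SVP the barrier, counted from the separated molecules, rises by 4.0 kcal/mol; both barriers are in electronic energy in the gas phase.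

What, then, are the barriers themselves? Keeping the structures of the saddle point and of the minima on both sides as B3LYP-D3(BJ)/def2-SVP gave them, the barrier in electronic energy above the separated molecules in the gas phase is 7.1 kcal/mol at B3LYP-D3(BJ)/def2-SVP, 10.2 kcal/mol at M06-2X/6-31G(d) and 11.1 kcal/mol at ωB97X-D/def2-SVP.

The same three levels also describe the whole step, from the ketene and the alkyne to the cyclobutenone. For that change the calculation gives a reaction energy of -64.0 kcal/mol in electronic energy between the separate, relaxed molecules of the two sides at B3LYP-D3(BJ)/def2-SVP in the gas phase. The first of the single-point levels yields a reaction energy of -64.1 kcal/mol in electronic energy between the separate, relaxed molecules of the two sides at M06-2X/6-31G(d)//B3LYP-D3(BJ)/def2-SVP in the gas phase. The second yields a reaction energy of -68.1 kcal/mol in electronic energy between the separate, relaxed molecules of the two sides at ωB97X-D/def2-SVP//B3LYP-D3(BJ)/def2-SVP in the gas phase.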